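`C[C:3]([O:7][CH2:6][C:5](c1ccc(C#N)cc1)=[CH2:1])=[S:2]`

Ring to track, six atoms: S2, C3, O7, C6, C5, C1, in `C[C:3]([O:7][CH2:6][C:5](c1ccc(C#N)cc1)=[CH2:1])=[S:2]>>C[C:3](=[O:7])[S:2][CH2:1][C:5](c1ccc(C#N)cc1)=[CH2:6]`. In the reactant this ring is still an open chain, with S2 and C1 as its two unbonded ends.

The reactant is a thionoacetate, the ester of an allylic alcohol. C3 is the thiocarbonyl carbon: it holds a methyl group, a double bond to S2 and a single bond to O7. From O7 the chain runs to the methylene carbon C6, then on to C5, and C5 carries a double bond to the terminal methylene C1. C5 is the middle carbon of the allyl part. It carries a benzene ring, and that ring has a cyano group para to C5. C6 and C1 carry hydrogens and no other group.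

All of it is drawn as one step. The S2-C1 bond forms and the O7-C6 bond breaks. Around the ring, C3-O7 rises to a double bond, S2-C3 drops to a single bond, C6-C5 rises to a double bond, and C5-C1 drops to a single bond.

The product is a thioacetate: S2 now bears C1, C3 is a carbonyl carbon, and C6 is the new terminal methylene.

A card (the numbers of one class's reactions, counted together) of this reaction's class rests on 34 reactions that we have computed ourselves; each is, as drawn, a [3,3] rearrangement of an O-allylic thiono compound to the S-allylic thiolo compound, drawn as one step; all of them start from an O-allyl thionoacetate with a group on the middle carbon of the allyl part; where a reaction has more than one path, the card counts the one that passes through a chair-shaped saddle point. Energies are electronic energies at ωB97M-V/def2-TZVP//B3LYP-D3(BJ)/def2-SVP in the gas phase; a barrier counts from the minimum at the reactant end of the path. With 33.3 kcal/mol as their median, eight of ten of the card's barriers fall between 32.5 kcal/mol and 35.9 kcal/mol. On its own members, one left out at a time, the card's estimate errs by 1.5 kcal/mol on the mean and stays within two kcal/mol for 76% of them. Made without this reaction, the estimate is 33.4 kcal/mol. The calculation on this reaction itself puts the barrier at 32.5 kcal/mol. Held against the range that eight in ten of the card's barriers fill, this barrier lies at its lower edge, within 0.1 kcal/mol of that end. The estimate came out 0.9 kcal/mol too high, a miss smaller than the card's mean error of 1.5 kcal/mol. At the saddle point, S2-C1 spans 2.55 Å to 2.63 Å over the card's middle eight tenths, is estimated at 2.59 Å and calculated at 2.56 Å; O7-C6 spans 1.88 Å to 1.91 Å over the card's middle eight tenths, is estimated at 1.89 Å and calculated at 1.88 Å.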